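The propyl member: `CC(C)[C:2](C)=[C:6]=O.CCC[CH:7]=[O:4]>>CCC[C@H:7]1[C@@:2](C)(C(C)C)[C:6](=O)[O:4]1`. The difluoromethyl member: `CC(C)[C:2](C)=[C:6]=O.FC(F)[CH:7]=[O:4]>>CC(C)[C@:2]1(C)[C:6](=O)[O:4][C@@H:7]1C(F)F`. The two reactions shown share their class: either one, taken from left to right as drawn, is a [2+2] cycloaddition of a ketene with a carbonyl compound to a beta-lactone.

The single change between the two structures is the group on C7: a propyl group in the propyl member, a difluoromethyl group in the difluoromethyl member. On the left-hand side of each reaction stand two separate molecules. One is a ketene whose carbon C2 carries a methyl and an isopropyl group and is doubly bonded to C6, which is itself doubly bonded to an oxygen atom. The other is an aldehyde whose carbonyl carbon C7 is doubly bonded to O4 and bears one hydrogen and the changed group. On the right-hand side stands one molecule, a beta-lactone with a ring of four atoms. In both reactions the right-hand side has two bonds that the left-hand side lacks, C2-C7 and C6-O4, and the ring runs from C2 through C6, O4 and C7 back to C2. C2-C6 drops to a single bond, and C7-O4 drops to a single bond. The changed group sits directly on C7, an atom whose bonds change: on the left-hand side at the carbonyl carbon, on the right-hand side at a ring carbon bonded to C2 and O4. In the difluoromethyl member the two fluorine atoms lie on the carbon attached to C7; in the propyl member that carbon begins a chain of three carbons.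

The level B3LYP-D3(BJ)/def2-SVP and electronic energy are common to the four reaction energies; reaction energies are ranked with their signs, the more negative being the lower, and not ranked at 1.0 kcal/mol or less apart; both reaction energies are defined alike: the difference between the separate, relaxed molecules of the two sides, with the left-hand side subtracted; in the solvent model no structure is relaxed again: reactants and products stand as optimised in the gas phase. The reaction energies in the gas phase are -33.3 kcal/mol (the propyl member) and -39.8 kcal/mol (the difluoromethyl member), so that the difluoromethyl member lies 6.5 kcal/mol lower. The propyl member has a reaction energy of -33.4 kcal/mol in a conductor-like polarizable continuum model of toluene, the difluoromethyl member one of -40.1 kcal/mol; the difference comes to 6.7 kcal/mol, and the lower value belongs to the difluoromethyl member. On paper, the difluoromethyl member's reaction forwards and the propyl member's backwards add up to an exchange, whose energy is the difluoromethyl member's reaction energy less the propyl member's. The step from the gas phase to the conductor-like model of toluene changes the reaction energy of the propyl member by -0.1 kcal/mol and that of the difluoromethyl member by -0.3 kcal/mol; with its sign, the difference is -6.5 kcal/mol before and -6.7 kcal/mol after the change, 0.2 kcal/mol apart. From 357 reactions of this class 461 pairs were formed and counted: 0.2 kcal/mol is the median size of a difference's change, 0.2 kcal/mol that of a reaction energy's shift; in eight pairs out of ten the change is 0.4 kcal/mol or less; for the 393 pairs that can be ranked in the gas phase, the ranking in the conductor-like model of toluene is the same in 387, reversed in none and too close to call in 6; this pair was itself counted. For a pair of the class that was not counted, estimate the difference in the conductor-like model of toluene by the one in the gas phase; eight times out of ten the two lie within 0.4 kcal/mol; in 387 of the 393 ranked pairs the lower member stays the same; in this class one reaction energy alone shifts no more than a difference changes: 0.2 kcal/mol against 0.2 kcal/mol in the median; agreement between the two settings is counted; the accuracy of the continuum model is a separate matter. Held against that rule, this pair's difference changes by 0.2 kcal/mol, within the rule's 0.4 kcal/mol; in the gas phase as in the conductor-like model of toluene, the lower reaction energy belongs to the difluoromethyl member.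

How often such an estimate holds was counted on some computed cases of the class; for further cases it may hold less often.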